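`Fc1c(F)c(F)c([C@H:7]2[CH2:4][CH:5]=[N:2]2)c(F)c1F>>Fc1c(F)c(F)c(/[CH:7]=[N:2]/[CH:5]=[CH2:4])c(F)c1F`

`Fc1ccc([C@@H:7]2[CH2:4][CH:5]=[N:2]2)cc1>>Fc1ccc(/[CH:7]=[N:2]/[CH:5]=[CH2:4])cc1`

The two reactions shown share their class: either one, taken from left to right as drawn, is a four-electron ring opening of a 1-azetine.

Both reactions are built on one four-atom core, and the same atoms carry the change in each. On the left-hand side of either reaction stands a four-membered ring of C7, C4, C5 and N2: C7 bears one hydrogen and the aryl group, C4 is a methylene carbon, and C5 and N2 share the double bond of the ring. On the right-hand side stands an open chain of these four atoms in the sequence C7, N2, C5, C4, with C4 as its methylene end. In both reactions C4-C7 breaks, so the four-membered ring is gone. C4-C5 rises to a double bond, N2-C7 rises to a double bond, and C5-N2 drops to a single bond.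

The two members differ in one group, the aryl group on C7. In the pentafluorophenyl member, this benzene ring has fluorine on all five of its free ring carbons. In the 4-fluorophenyl member, it has a single fluorine, para to the bond to C7, and hydrogen on the other four ring carbons. On both sides of each reaction the aryl group is bonded directly to C7, an atom whose bonds change. Its fluorines stand further off, on ring carbons whose bonds are drawn alike on both sides.

The structures of reactants and products were optimised once, in the gas phase, and both media use them; lower means more negative or less positive, and a lower member is named only where the two differ by more than 1.0 kcal/mol; neither the kind of energy nor the level changes: each number is an electronic reaction energy at B3LYP-D3(BJ)/def2-SVP; right-hand side less left-hand side, taken between the reactant and the product, each at its lowest located minimum: that is either member's reaction energy.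

In the gas phase the reaction energy of the pentafluorophenyl member is -12.1 kcal/mol and that of the 4-fluorophenyl member -16.2 kcal/mol; the two differ by 4.1 kcal/mol, with the 4-fluorophenyl member the lower.

Taken in a conductor-like polarizable continuum model of toluene, the reaction energy is -11.6 kcal/mol in the pentafluorophenyl member's case and -15.7 kcal/mol in the 4-fluorophenyl member's: the 4-fluorophenyl member is lower in reaction energy by 4.1 kcal/mol.

The 4-fluorophenyl member's reaction energy less the pentafluorophenyl member's equals the energy of an exchange on paper, in which the 4-fluorophenyl member's reaction runs forwards and the pentafluorophenyl member's backwards.

Between the gas phase and the conductor-like model of toluene the shifts in reaction energy are +0.5 kcal/mol for the pentafluorophenyl member, +0.5 kcal/mol for the 4-fluorophenyl member: the difference stays at -4.1 kcal/mol, the same to the tenth.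

For 313 counted pairs from 264 reactions of the class, signs aside, the median is 0.5 kcal/mol for a reaction energy's shift and 0.2 kcal/mol for a difference's change, and 0.5 kcal/mol bounds the change in eight pairs out of ten; 232 pairs can be ranked in the gas phase, and in the conductor-like model of toluene the ranking is unchanged in 225, reversed in none and lost, as too close, in 7; the pairs counted for the class include this pair.

If a pair is a new one of this class, take the difference in the conductor-like model of toluene to be its value in the gas phase: within 0.5 kcal/mol of that value eight times out of ten; in 225 of the 232 ranked pairs the lower member stays the same; a difference changes by 0.2 kcal/mol in the median, a reaction energy on its own shifts by 0.5 kcal/mol: at least twice as much; whether the continuum model is right in itself, these counts do not say.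

The rule holds exactly here: the difference is the same to the tenth at both settings; in the gas phase as in the conductor-like model of toluene, the lower reaction energy belongs to the 4-fluorophenyl member.

How often such an estimate holds was counted on some computed cases of the class; for further cases it may hold less often.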